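`N[C@@H](CNC(c1[cH:4][c:6]2[c:3](-[c:2]3[cH:1]ccc[c:10]3[O:5]C)[cH:7]ccc2[nH]1)=O)C(O)=O`

We begin with the groups around C2-C3, the moving bond in this drawing: `N[C@@H](CNC(c1[cH:4][c:6]2[c:3](-[c:2]3[cH:1]ccc[c:10]3[O:5]C)[cH:7]ccc2[nH]1)=O)C(O)=O` That bond joins a benzene ring to the six-membered half of an indole, and the chain with the amide and the amino acid hangs from the five-membered ring, beside its ring nitrogen. Next to the axis, C1 bears a hydrogen, C10 bears a methoxy group, C7 bears a hydrogen and C6 belongs to a fused ring. The motion is the passage of two linked aromatic rings through a common plane. Going through the plane brings C10 past C7 and C1 past C6. Only this passage was computed, not the one that brings C10 past C6.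

The forecaster saw a flat passage in which the methoxy oxygen on C10 faced H7 on C7, while H1 on C1 faced H4, the hydrogen on the five-membered ring that reached over C6. It judged this the easier of the passages, because the bulky substituent met only a plain ortho hydrogen and the small H1 took the peri-like position. It kept the methoxy group close to coplanar with its ring, the methyl pointing away from the biaryl bond, and counted the oxygen contact with H7 as moderate strain, the oxygen being small and slightly attracted to that hydrogen. It thought the contact between H1 and H4 milder than a true naphthalene peri clash, the five-membered ring splaying its hydrogen outward, yet somewhat worse than a simple ortho hydrogen contact. It let the angles at C2 and C3 open and the rings bend to relieve both contacts, and it set aside lost conjugation at the perpendicular geometry, the start being already well twisted. The amide and amino acid chain lay far away, and it granted that chain only a faint push toward conjugation. It settled on a well-twisted minimum and a barrier of moderate height.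

A neural network potential named OrbMol v2 gave both energies and geometries. We take the hinge first. The twist of one ring against the other moves from about 55° through 0° at the transition state to about 55°. The guess for the twist at the start, 54°, lay about 1° too narrow. At the transition state C2-C3 comes to 1.50 Å; it is 1.49 Å in the form it leaves and 1.49 Å in the form it reaches. Now we go to the edges of the rings. At the saddle point, where C10 meets C7, O5···H7 is down to 1.95 Å. Where C1 passes C6, H1···H4 closes to 1.68 Å in the transition state. The angle C2-C3-C7 passes from 122° in the form it leaves to 121° at the saddle and to 122° in the form it reaches. The potential aims to copy ωB97M-V with def2-TZVPD. We leave the energy for the last lines of the board. Counting starts at the starting form, in gas-phase electronic energy. The calculation finds a barrier of 10.6 kcal/mol. A single starting conformer lies behind the barrier. The guess for the barrier, 5.0 kcal/mol, was 5.6 kcal/mol too low. Start and end share one drawing, and we compare them last. The end minus the start is 0.0 kcal/mol, too little to call one the lower.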